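Let us put the two molecules on the board and read what sits where. In `CC(=O)[N-:6][N+:7](C)=[CH2:9]` N6 carries an acetyl group and the formal negative charge. N7 carries a methyl group and the formal positive charge, and C9 is a bare methylene end joined to N7 by a double bond. In `C[C:8]#[C:3]Br` the triple bond joins C8, which carries a methyl group, to C3, which carries bromine. We have two reacting ends on one molecule and two on the other, and that gives us a fork.

On one branch, `CC(=O)[N-:6][N+:7](C)=[CH2:9].C[C:8]#[C:3]Br>>CC(=O)[N:6]1[N:7](C)[CH2:9][C:8](C)=[C:3]1Br`, C9-C8 forms and N6-C3 forms, leaving the bromo-bearing carbon at nitrogen. On the other branch, `CC(=O)[N-:6][N+:7](C)=[CH2:9].C[C:8]#[C:3]Br>>CC(=O)[N:6]1[N:7](C)[CH2:9][C:3](Br)=[C:8]1C`, C9-C3 forms and N6-C8 forms, leaving the bromo-bearing carbon at carbon. On both branches C9-N7 drops to a single bond and C3-C8 drops to a double bond. We draw a five-membered ring on each side, `CC(=O)N1C(Br)=C(C)CN1C` and `CC(=O)N1C(C)=C(Br)CN1C`.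

The forecaster reasoned that bromine would draw density from C3 and make it the more electrophilic alkyne carbon. It reasoned that the electron-rich N6 should bond to C3, while the electron-poor C9 should pair with the more nucleophilic C8. The forecaster thought that a methyl group on C8 next to the acetyl-bearing N6 would come into contact with the acetyl group, and that bromine in that place would relieve the contact. The forecaster judged that both effects would be mild, and that the bromo-bearing carbon at nitrogen path would have the lower barrier by a margin it estimated.

We need a common zero for the energies now: barriers are counted from the separated molecules; unless something else is named they are given in electronic energy, in the gas phase, at ωB97M-V/def2-TZVP//B3LYP-D3(BJ)/def2-SVP. On the order of the two barriers, the blind forecast that the bromo-bearing carbon at nitrogen path would have the lower barrier does not hold: the barrier in electronic energy above the separated molecules at ωB97M-V/def2-TZVP//B3LYP-D3(BJ)/def2-SVP in the gas phase on the bromo-bearing carbon at carbon path, 11.3 kcal/mol, is lower than that on the bromo-bearing carbon at nitrogen path, 13.0 kcal/mol. The blind forecast of 1.5 kcal/mol for the gap by which the bromo-bearing carbon at nitrogen path would lie below the other, both barriers taken in electronic energy above the separated molecules at ωB97M-V/def2-TZVP//B3LYP-D3(BJ)/def2-SVP in the gas phase, came out 3.2 kcal/mol too large.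

Side by side on the board, the barrier in electronic energy above the separated molecules at ωB97M-V/def2-TZVP//B3LYP-D3(BJ)/def2-SVP in the gas phase of the bromo-bearing carbon at carbon path lies 1.7 kcal/mol below that of the bromo-bearing carbon at nitrogen path, and the bromo-bearing carbon at carbon path is favoured over the bromo-bearing carbon at nitrogen path, of the paths computed.

Now we go to the saddle points themselves and ask how they are built. By bond order is meant the Wiberg bond order in the IAO basis, by charge the IAO charge, at B3LYP-D3(BJ)/def2-SVP. Where do they sit between the two molecules and the ring? The transition state is early in both paths. How do the two saddle points compare overall? The two paths are about the same in the mean share of their change in bond order that the two forming bonds have made, the charge on C9 and the charge on N6, all at the transition state.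

We spend our time on what differs. The balance between the two forming bonds comes next on the board, and the synchronicity at the transition state of the bromo-bearing carbon at nitrogen path, 0.73, is larger than that at the transition state of the bromo-bearing carbon at carbon path, 0.66. Let us also write the charges on the two alkyne carbons beside each other. We write down C3 with a charge of -0.20 e at the transition state of the bromo-bearing carbon at nitrogen path beside C8 with a charge of -0.07 e. On the other branch the board holds C3 with a charge of -0.22 e at the transition state of the bromo-bearing carbon at carbon path beside C8 with a charge of -0.01 e.

Now the rings we drew at the start. The reaction energy in electronic energy between the separate, relaxed molecules of the two sides at ωB97M-V/def2-TZVP//B3LYP-D3(BJ)/def2-SVP in the gas phase on the bromo-bearing carbon at carbon path, -68.3 kcal/mol, is lower than that on the bromo-bearing carbon at nitrogen path, -63.4 kcal/mol.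

And how do the two barriers look from the method that supplied the geometries? The barrier in electronic energy above the separated molecules at B3LYP-D3(BJ)/def2-SVP in the gas phase on the bromo-bearing carbon at carbon path, 6.6 kcal/mol, is lower than that on the bromo-bearing carbon at nitrogen path, 8.6 kcal/mol.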